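Which bonds have to be made and broken, label by label, in `N[CH:5]=O.C=[C:3]=[NH+:1][C-:6]=C>>C=[CH:3][NH:1][C:6](=C)[C:5](N)=O`?

What changes in this step is this: a carbon-carbon bond forms, a carbon-hydrogen bond forms, a carbon-hydrogen bond breaks and a carbon-nitrogen double bond becomes a single bond; the class of this step holds steps that start from two molecules, taken from a public data set and computed anew, that share one pattern of such changes with it. For the class it counts which bonds change and which of them share an atom, nothing else in the molecules; no member has more than 10 non-hydrogen atoms.

By label, C5-C6 and C3-H5 form, and C5-H5 breaks. H5 starts on C5 and ends on C3, in the same step that joins C5 to C6.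

Which molecule brings C5? It is formamide, `N[CH:5]=O`. Its carbon C5 carries H5, a doubly bonded oxygen and an amino group.

Which molecule brings C3 and C6? It is the open chain `C=[C:3]=[NH+:1][C-:6]=C`, five heavy atoms long, with a methylene end on either side. C3 carries no hydrogen and has double bonds to its methylene end and to N1. N1 bears one hydrogen and the formal positive charge. C6 bears the formal negative charge and no hydrogen, with a double bond to its methylene end and a single bond to N1. The two formal charges leave this molecule neutral overall.

What is new in the product, `C=[CH:3][NH:1][C:6](=C)[C:5](N)=O`? C6 now bears the amide carbon C5 beside its methylene end, and C3 bears the former H5. N1 is a neutral nitrogen with its one hydrogen and single bonds to C3 and C6.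

The two barriers told here count from the separated molecules; in this class two molecules meet at the saddle point; all at B3LYP-D3(BJ)/def2-SVP, geometries and harmonic frequencies too, as ideal gases at 298.15 K and 1 atm each. A Gibbs free energy of activation adds to the electronic barrier the changes in zero-point energy, thermal enthalpy and, times minus the temperature, entropy. +11.1 kcal/mol: that is the correction of this step, whose barrier is 4.5 kcal/mol in electronic energy and 15.6 kcal/mol in free energy. The entropy term alone comes to +11.9 kcal/mol: at the saddle point two molecules move as one unit, and free motion has turned into vibration. 64 steps counted for the class: a median correction of +9.7 kcal/mol, four in five between +8.0 kcal/mol and +11.4 kcal/mol; this step's correction lies inside that range. To estimate a further step of this class, add 9.7 kcal/mol to its electronic barrier and expect to be within 1.7 kcal/mol, as for at least four in five counted steps. The rule's answer for this step is 14.2 kcal/mol, the calculated barrier 15.6 kcal/mol; they part by 1.4 kcal/mol: inside the margin.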